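Notes to self on the shift of `[CH2:1]=[C:8]([CH2:2][S:7][C:9]#[N:6])O[Si](C)(C)C` into `[CH2:2]=[C:8]([CH2:1][N:6]=[C:9]=[S:7])O[Si](C)(C)C`. On C8 sits the trimethylsiloxy group, attached through its oxygen. C8 also carries two carbons: C1, a terminal methylene joined to C8 by the double bond, and C2, a methylene that holds S7. S7 in turn bears the cyano group, with C9 attached to sulfur and N6 at the end of the triple bond. Read as a chain, the atoms run C1, C8, C2, S7, C9, N6, so the two ends of the chain are a methylene carbon and the cyano nitrogen.

The drawn product tells what has to happen. N6-C1 forms and S7-C2 breaks. C2-C8 rises to a double bond and C8-C1 drops to a single bond. At the other end, N6-C9 goes from triple to double and C9-S7 rises to a double bond. At the transition state the reacting atoms form a ring of six atoms.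

From these structures one would expect a thermal shift across that ring. The forecaster reasoned that such a step goes through a single cyclic transition state, so the path should have one stage. It reasoned that sulfur makes a weak bond to carbon and is a soft leaving atom. It expected S7-C2 to give way ahead of N6-C1. The forecaster thought the product should lie clearly below the reactant. That should pull the transition state toward the reactant side. The forecaster argued that partly ionic character should keep it from being very early. It concluded that the transition state should sit at the centre. The forecaster expected the oxygen on C8 to make the step slightly easier than in an unsubstituted system, and it guessed a value for the barrier from there.

Now the calculation. The level is B3LYP-D3(BJ)/def2-SVP in the gas phase and the energies are given in electronic energy, unless something else is named; a barrier is counted from the minimum at the reactant end of the path. By bond order is meant the Wiberg bond order in the IAO basis.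

The shape of the path comes next. The blind forecast that the path would run in one stage holds: the path runs in one stage.

Take a point on the way up and look at two bonds, the one being made across the ends of the chain and the one being lost in its middle. At 26% of the stretch of the path in which the bonds change the electronic energy at B3LYP-D3(BJ)/def2-SVP in the gas phase is 15.3 kcal/mol above the minimum at the reactant end of the path, with N6-C1 at 2.52 Å (bond order 0.09), S7-C2 at 2.32 Å (0.60).

Where does the saddle point lie along that stretch? The transition state comes at 49% of the stretch of the path in which the bonds change. The blind forecast that the transition state would be central holds: judged by how far the bond changes have come, the transition state is central.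

Its height is the next question. The climb comes out as a 19.6 kcal/mol barrier in electronic energy above the minimum at the reactant end of the path at B3LYP-D3(BJ)/def2-SVP in the gas phase. Beside it stands a 29.3 kcal/mol barrier in electronic energy above the minimum at the reactant end of the path at ωB97M-V/def2-TZVP//B3LYP-D3(BJ)/def2-SVP in the gas phase. The blind forecast of 26.0 kcal/mol for the barrier in electronic energy above the minimum at the reactant end of the path at B3LYP-D3(BJ)/def2-SVP in the gas phase was 6.4 kcal/mol too high.

On the product side of the saddle point, the same two bonds are worth a second look. At 76% of the stretch of the path in which the bonds change the electronic energy at B3LYP-D3(BJ)/def2-SVP in the gas phase is 9.3 kcal/mol above the minimum at the reactant end of the path, with N6-C1 at 1.65 Å (bond order 0.77), S7-C2 at 2.85 Å (0.07).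

Last question: do the two bonds change at one time or one after the other? One place to see it is the saddle point itself. At the transition state, S7-C2 is further along than N6-C1. Each bond also has its own mark along the stretch. S7-C2 reaches half of its change at 36% of the stretch of the path in which the bonds change, and N6-C1 reaches half of its change at 61% of that stretch. The blind forecast that S7-C2 would change before N6-C1 along the path holds: along the path N6-C1 lags behind S7-C2.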